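`Fc1ccc([N:7]=[N+:5]=[N-:8])cc1.OC[C:6]#[CH:3]>>OC[c:6]1[n:8][n:5][n:7](-c2ccc(F)cc2)[cH:3]1`

`Fc1ccc([N:7]=[N+:5]=[N-:8])cc1.Br[C:6]#[CH:3]>>Fc1ccc(-[n:7]2[n:5][n:8][c:6](Br)[cH:3]2)cc1`

The two reactions shown share their class: either one, taken from left to right as drawn, is a 1,3-dipolar cycloaddition of an azide to an alkyne.

One change separates the two drawings: the group on C6, a hydroxymethyl group in the hydroxymethyl member and a bromine atom in the bromo member. Left-hand side of each member: two molecules. One is the same azide, with a fluorophenyl ring on N7 of the chain N7, N5, N8. The other is an alkyne, with its triple bond between C3 and C6 and a hydrogen on C3. Right-hand side of each member: one molecule, a triazole whose five-membered ring runs C6, N8, N5, N7, C3. Two bonds are new on the right, the same in both members: N7-C3 and N8-C6. Nothing is cut apart. C3 and C6 stay bonded, but their triple bond is gone, and the open azide chain is gone too, its three nitrogens now being ring atoms. Now the group. On the left it sits directly on the alkyne carbon C6, and on the right on the ring carbon C6, so on each side it stands on an atom whose bonds change. In the hydroxymethyl member the methylene carbon is attached to C6, with the oxygen one atom out. In the bromo member the bromine itself is attached to C6.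

At neither level is a structure relaxed again: reactants and products stand as optimised at B3LYP-D3(BJ)/def2-SVP; a difference of 1.0 kcal/mol or less is too close to call; above that, the lower reaction energy is the more negative or less positive one; what is compared throughout is the electronic reaction energy in the gas phase; either member's reaction energy is a difference between the separate, relaxed molecules of the two sides: right-hand side less left-hand side.

At B3LYP-D3(BJ)/def2-SVP the hydroxymethyl member shows a reaction energy of -73.4 kcal/mol, the bromo member one of -74.1 kcal/mol, 0.7 kcal/mol from each other: no lower member is named.

At B3LYP-D3(BJ)/def2-TZVP the reaction energy of the hydroxymethyl member is -65.4 kcal/mol and that of the bromo member -67.8 kcal/mol, so that the bromo member lies 2.4 kcal/mol lower.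

Run the bromo member's reaction forwards and the hydroxymethyl member's backwards, on paper: the energy of that exchange is the bromo member's reaction energy less the hydroxymethyl member's.

Between B3LYP-D3(BJ)/def2-SVP and B3LYP-D3(BJ)/def2-TZVP the shifts in reaction energy are +8.0 kcal/mol for the hydroxymethyl member, +6.3 kcal/mol for the bromo member; the difference was -0.7 kcal/mol and becomes -2.4 kcal/mol: a change of 1.7 kcal/mol.

From 327 reactions of this class 420 pairs were formed and counted: by size, reaction energies shift by 8.3 kcal/mol in the median and differences change by 0.5 kcal/mol; eight in ten differences change by no more than 0.9 kcal/mol; of 264 pairs with a lower member at B3LYP-D3(BJ)/def2-SVP, that member is still the lower at B3LYP-D3(BJ)/def2-TZVP in 236, the other one in none, and the call is too close in 28; the pairs counted for the class include this pair.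

If a pair is a new one of this class, carry the difference at B3LYP-D3(BJ)/def2-SVP over unchanged; eight times out of ten the difference at B3LYP-D3(BJ)/def2-TZVP lies within 0.9 kcal/mol of that; the lower member stays the lower in 236 of 264 pairs that can be ranked; one reaction energy alone shifts by 8.3 kcal/mol in the median, at least double the 0.5 kcal/mol of a difference; the accuracy of either level is not what these counts test.

The rule, applied to this pair, misses by 1.7 kcal/mol, outside the 0.9 kcal/mol allowed; and a ranking is possible at B3LYP-D3(BJ)/def2-TZVP (the bromo member lower) but not at B3LYP-D3(BJ)/def2-SVP.

How often such an estimate holds was counted on some computed cases of the class; for further cases it may hold less often.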